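We start with the reaction as we have it on the whiteboard: `C=[C:6]=[C:2](/[C:5](O)=C/C)[NH2:3]>>C=[C:6]([C-:2]=[NH2+:3])/[C:5](O)=C/C`. Of the bond that opens between the amino-bearing allene carbon and the hydroxy-bearing carbon of the enol group, and the bond that closes from that same enol carbon to the central allene carbon, which has come furthest at the transition state?

We see an allene with an amino group at one end, and that end also holds a propenyl group with a hydroxy substituent. On the product side the propenyl group sits on the neighbouring carbon. C5-C6 forms and C5-C2 breaks.

In the order reactant end of the path, transition state, product end, the bonds that change have these Wiberg orders (IAO basis, at B3LYP-D3(BJ)/def2-SVP): C5-C6 0.01, 0.60, 1.01; C5-C2 1.01, 0.61, 0.03; C2-N3 1.11, 1.27, 1.64; C2-C6 1.73, 1.43, 1.11.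

For the migrating enol carbon and its two partners, of the bonds that form or break, C5-C6, which forms, has come furthest at the transition state, 59% of its change in bond order, and C5-C2, which breaks, least, 40%. A synchronicity of 1 would mean that the bonds that form or break (C5-C6 and C5-C2) have all gone through the same share of their change in bond order at the transition state; it is 0.81, and the bonds that only change their order are not counted in it.

Again reactant end, transition state, product end of the path: the labelled atoms' IAO charges, at B3LYP-D3(BJ)/def2-SVP, in e: N3 -0.49, -0.43, -0.33; C2 0.07, -0.07, -0.18; C5 0.20, 0.22, 0.18; C6 -0.07, 0.05, -0.03.

C2 is the allene terminus that holds the amino nitrogen N3 and is drawn in the product as a carbanion next to an iminium nitrogen; in the calculation, on the way to the transition state C2 has become more negative by 0.14 e: the largest such shift among the labelled atoms. C6 is the central allene carbon, drawn between the terminal methylene group and C2, and it receives the enol group; among the labelled atoms C6 has become more positive by 0.12 e on the way to the transition state, more than any other.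

The Wiberg orders of an atom's own changing bonds, summed at the reactant end of the path, then at the transition state, then at the product end: C2 (C5-C2, C2-N3 and C2-C6): 3.85, 3.31, 2.78, with a value at the transition state that is neither its lowest nor its highest by as much as 0.10; C6 (C5-C6 and C2-C6): 1.74, 2.03, 2.12, with a value at the transition state that is neither its lowest nor its highest by as much as 0.10.

For this shift of the enol group along the allene, we have from the calculation a barrier in electronic energy above the minimum at the reactant end of the path at ωB97M-V/def2-TZVP//B3LYP-D3(BJ)/def2-SVP in the gas phase that comes to 60.3 kcal/mol.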